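`C[O:4][C:2]Cl.CC(C)C[SiH:1](C)C`

A chlorine atom and a methoxy group joined through O4 sit on the reacting carbon C2, and an isobutyl group, two methyl groups and the hydrogen H1 sit on the reacting silicon Si1, as the reaction shows: `C[O:4][C:2]Cl.CC(C)C[SiH:1](C)C>>CC(C)C[Si:1](C)(C)[C@@H:2](Cl)[O:4]C`. The step drawn here, read from left to right, is an insertion of a singlet carbene into the Si-H bond of a hydrosilane. The left side holds two separate molecules. The carbene `C[O:4][C:2]Cl` is chloro(methoxy)carbene, and its carbon C2 is drawn with two bonds and a valence of two. The silane `CC(C)C[SiH:1](C)C` is isobutyldimethylsilane, which has one hydrogen on silicon, the atom H1. The right side holds one molecule, `C[O:4][C@H:2](Cl)[Si:1](C)(C)CC(C)C`, in which the former carbene carbon and the silicon are directly joined. Two bonds are new on this side, and both end at C2. The bond C2-Si1 forms between the carbene carbon and the silicon. The bond C2-H1 forms between the same carbon and the hydrogen that the silane carried. One bond is gone: Si1-H1 breaks. H1 is attached to Si1 on the left and to C2 on the right. C2 is drawn with four bonds in the product, to four different atoms: Si1, the former H1, chlorine and O4. The product is drawn with one defined configuration at this new stereocentre.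

The class is one in which two molecules become one; everything here is at B3LYP-D3(BJ)/def2-SVP in the gas phase, the geometries and harmonic frequencies too; a reaction energy here is the product side's energy less the reactant side's, taken between the separate, relaxed molecules of the two sides; for the free energies every species is an ideal gas at 1 atm and 298.15 K; the entropy term is minus the temperature times the change of entropy, product side less reactant side, a plus sign for entropy lost. In electronic energy the reaction energy is -66.2 kcal/mol, in free energy -49.5 kcal/mol: this step's correction comes to +16.7 kcal/mol. One molecule is left where two moved and turned freely, their lost motion now vibration: the entropy term alone comes to +12.5 kcal/mol; beside the entropy term stands +4.2 kcal/mol of zero-point energy and thermal enthalpy. Leaving the class aside and counting all 30,148 computed steps in which two molecules become one, none larger than 28 non-hydrogen atoms, the median of the corrections is +18.1 kcal/mol and four in five fall between +16.0 kcal/mol and +19.8 kcal/mol; for a similar step of a class not counted here the rule by the count of molecules says: add 18.1 kcal/mol to its electronic reaction energy; margin 2.1 kcal/mol. That margin comes from the classes counted, most of them cycloadditions, and does not hold for every class: many steps that join two molecules add only about 15 kcal/mol. The 41 steps counted for this class have their median correction at +16.6 kcal/mol, and four in five of the corrections lie between +15.4 kcal/mol and +18.3 kcal/mol; this step lies inside that range. On a further step of the class the estimate of the reaction energy in free energy is its electronic reaction energy plus 16.6 kcal/mol, with a margin of 1.7 kcal/mol, which is that range's greatest distance from the median and holds at least four in five of the counted corrections; the two margins come from how far the corrections scatter; the error of the level itself is in neither. On this step, by the count of molecules alone, -66.2 kcal/mol plus 18.1 kcal/mol gives -48.1 kcal/mol, which lies 1.4 kcal/mol from the computed -49.5 kcal/mol: inside the count's margin of 2.1 kcal/mol. By the class's median, -66.2 kcal/mol plus 16.6 kcal/mol, the estimate for this step is -49.6 kcal/mol: a gap of 0.1 kcal/mol to the computed -49.5 kcal/mol, inside the class's margin of 1.7 kcal/mol; the nearer estimate is the class's.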